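`C[N:6]1[C:1](=[O:4])[C:7](=[O:5])[C:3](C=O)=[C:9]1C(F)(F)F>>C/[N:6]=[C:9](\C(F)(F)F)[C:3](C=O)=[C:7]=[O:5].[C-:1]#[O+:4]`

`CC(=O)N(C)[C:3]1=[C:9](C(F)(F)F)[N:6](C)[C:1](=[O:4])[C:7]1=O>>CC(=O)N(C)[C:3](/[C:9](C(F)(F)F)=[N:6]/C)=[C:7]=O.[C-:1]#[O+:4]`

One class holds both reactions shown: taken from left to right as drawn, either one is a loss of carbon monoxide from a pyrrole-2,3-dione to an imidoylketene.

In both reactions one molecule stands on the left-hand side and two stand on the right-hand side. The left-hand molecule is a five-membered ring of one nitrogen and four carbons. Its ring atoms run N6, C1, C7, C3, C9 and back to N6; C1 and C7 bear the carbonyl oxygens O4 and O5, N6 bears a methyl group, C9 bears a trifluoromethyl group, and C3 and C9 share the ring's carbon-carbon double bond. On the right-hand side stand carbon monoxide, made up of C1 and O4, and an open chain that runs N6, C9, C3, C7, O5. Two bonds break, N6-C1 and C1-C7, and with them the ring is gone. N6-C9 rises to a double bond, and C3-C9 drops to a single bond. C7-C3 rises to a double bond, which completes the ketene end of the chain. C1-O4 rises to a triple bond.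

The one group that is changed stands on C3. In the formyl member it is a formyl group, joined through its carbon; in the acetyl(methyl)amino member it is an acetyl(methyl)amino group, joined through its nitrogen. On each side of each reaction it sits directly on C3, an atom whose bonds change: in the ring on the left-hand side, and between C9 and C7 in the chain on the right-hand side.

Either member's reaction energy is a difference between the separate, relaxed molecules of the two sides: right-hand side less left-hand side; structures are not part of the comparison: reactants and products are those of B3LYP-D3(BJ)/def2-SVP, and so are the harmonic frequencies; neither the level nor the medium changes: each number is a reaction energy at B3LYP-D3(BJ)/def2-SVP in the gas phase; lower means further towards the negative; at 1.0 kcal/mol or less apart, two reaction energies are too close to call; the conditions behind a free energy are an ideal gas at 1 atm for each molecule, and 298.15 K; where one molecule becomes two, vibration is traded for the free motion of a further molecule, and the entropy so gained puts the reaction energy in free energy below the electronic one.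

In electronic energy the reaction energy of the formyl member is 32.9 kcal/mol and that of the acetyl(methyl)amino member 39.7 kcal/mol: a difference of 6.8 kcal/mol, and the formyl member lies lower.

Taken in free energy, the reaction energy is 16.1 kcal/mol in the formyl member's case and 22.6 kcal/mol in the acetyl(methyl)amino member's; the difference comes to 6.5 kcal/mol, and the lower value belongs to the formyl member.

The acetyl(methyl)amino member's reaction energy less the formyl member's equals the energy of an exchange on paper, in which the acetyl(methyl)amino member's reaction runs forwards and the formyl member's backwards.

On going from electronic energy to free energy the reaction energy of the formyl member shifts by -16.8 kcal/mol, the one of the acetyl(methyl)amino member by -17.1 kcal/mol; the difference was +6.8 kcal/mol and becomes +6.5 kcal/mol: a change of 0.3 kcal/mol.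

For 202 pairs from 139 reactions of the class, one reaction energy shifts by 16.5 kcal/mol and a pair's difference by 0.4 kcal/mol (median sizes); in eight pairs out of ten the difference changes by 0.8 kcal/mol at most; for the 150 pairs that can be ranked in electronic energy, the ranking in free energy is the same in 144, reversed in none and too close to call in 6; this pair is part of that count.

Given a further pair from this class, the difference in electronic energy serves as the estimate in free energy, to within 0.8 kcal/mol eight times out of ten; of the 150 ranked pairs the ranking survives in 144; the 0.4 kcal/mol of a difference compares with 16.5 kcal/mol for a reaction energy on its own: at least double; what is measured is the change of the kind of energy, not the error of the harmonic treatment.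

Held against that rule, this pair's difference changes by 0.3 kcal/mol, within the rule's 0.8 kcal/mol; the formyl member stays the lower member, in electronic energy and in free energy.

How often such an estimate holds was counted on some computed cases of the class; for further cases it may hold less often.

With the geometries unchanged, a better level, ωB97M-V/def2-TZVP, gives electronic reaction energies of +22.3 kcal/mol for the formyl member and +30.1 kcal/mol for the acetyl(methyl)amino member.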